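What happens to this cyclobutenone when its ring opens, and how high is the barrier?

Start with the groups in the drawing, `CO[C:6]1=[CH:9][C:8](=O)[C@H:2]1C(F)F>>CO/[C:6]([CH:9]=[C:8]=O)=[CH:2]/C(F)F`: C6 carries a methoxy group, C2 carries a difluoromethyl group and one hydrogen, C8 carries the carbonyl oxygen, and C9 carries one hydrogen.

The step drawn here, read from left to right, is an electrocyclic ring opening of a cyclobutenone to a vinylketene.

Now take the reactant, `CO[C:6]1=[CH:9][C:8](=O)[C@H:2]1C(F)F`, on its own. The four carbons C6, C9, C8 and C2 make up a four-membered ring. Inside that ring, C6 and C9 share the double bond, C8 is the ketone carbon, and C2 is the one saturated carbon, drawn as a stereocentre. C2 is joined to both C6 and C8, so C6 and C8 are linked through C2 on one side of the ring and through C9 on the other.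

Four bonds change. C8-C2 breaks, and that is the one bond lost; no bond forms between atoms that were unconnected. C8-C9 rises to a double bond. C6-C2 rises to a double bond. C9-C6 drops to a single bond.

The product, `CO/[C:6]([CH:9]=[C:8]=O)=[CH:2]/C(F)F`, is an open chain with no ring. What is new in it is the ketene unit, in which C8 is double-bonded to both C9 and its oxygen, and the double bond between C6 and C2. C2 is no longer a stereocentre, and the drawing places the methoxy and difluoromethyl groups on opposite sides of that new double bond. No atom enters or leaves, so the two structures are isomers.

In this class one molecule passes through the saddle point; level, geometries and harmonic frequencies: B3LYP-D3(BJ)/def2-SVP, gas phase; both barriers count from the reactant at its lowest located minimum.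

Vibrations keep half a quantum each even at absolute zero: the zero-point energy; its change on the way to the saddle point goes into the barrier.

A correction of -1.6 kcal/mol leads from 23.1 kcal/mol in electronic energy to 21.5 kcal/mol with zero-point energy.

Four in five of 606 counted reactions of the class show a correction from -1.9 kcal/mol to -1.5 kcal/mol, median -1.7 kcal/mol.

Among these reactions a correction of -1.7 kcal/mol brought the electronic barrier to the one with zero-point energy, within a margin of 0.2 kcal/mol, in at least four cases in five.

23.1 kcal/mol less 1.7 kcal/mol leaves 21.4 kcal/mol; computed: 21.5 kcal/mol; the gap, 0.1 kcal/mol, lies inside the margin.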